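`CC(C)(C)/[C:6](C(=[OH+])[CH:5]=[CH2:3])=[CH:4]\C(F)(F)F`

Start with what sits around the atoms that react. C4 carries a trifluoromethyl group and is double-bonded to C6, and C6 carries a tert-butyl group. At the other end stands a plain vinyl group, with C5 double-bonded to the methylene end C3. C5 and C6 are both joined to one central carbon, and the oxygen on that carbon carries a hydrogen and the formal positive charge as drawn. The reaction is `CC(C)(C)/[C:6](C(=[OH+])[CH:5]=[CH2:3])=[CH:4]\C(F)(F)F>>CC(C)(C)[C:6]1=C(O)[CH+:5][CH2:3][C@H:4]1C(F)(F)F`. The step drawn here, read from left to right, is a Nazarov cyclisation.

Reading the drawing across, C3-C4 forms. The product holds a five-membered ring. C3-C5 and C6-C4 each drop to a single bond. The product has a double bond from C6 to the oxygen-bearing carbon, a neutral hydroxyl group on that carbon, and the formal positive charge on C5.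

A chemist wants one number to write down for this ring closure, but one saddle point can carry several. How high is the climb? From where is it counted, and with which method? Energies are given in electronic energy at ωB97M-V/def2-TZVP//B3LYP-D3(BJ)/def2-SVP in the gas phase, unless something else is named, and a barrier is counted from the reactant at its lowest located minimum. The step has a 15.9 kcal/mol barrier in electronic energy above the reactant at its lowest located minimum at ωB97M-V/def2-TZVP//B3LYP-D3(BJ)/def2-SVP in the gas phase.

The minimum at the reactant end of the path is a second place to count from. The same saddle point then carries a 14.3 kcal/mol barrier in electronic energy above the minimum at the reactant end of the path at ωB97M-V/def2-TZVP//B3LYP-D3(BJ)/def2-SVP in the gas phase.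

Now keep the geometries and change the method. With the saddle point and the minima on both sides kept as optimised at B3LYP-D3(BJ)/def2-SVP, the barrier in electronic energy above the reactant at its lowest located minimum in the gas phase comes to 14.4 kcal/mol at B3LYP-D3(BJ)/def2-SVP, 16.2 kcal/mol at M06-2X/def2-TZVP, 12.8 kcal/mol at PBE0-D3(BJ)/def2-SVP, 16.3 kcal/mol at ωB97X-D/6-311+G(d,p) and 15.9 kcal/mol at ωB97M-V/def2-TZVP. Each number can also be set against the method that made the geometries. Here, in electronic energy in the gas phase, the change from B3LYP-D3(BJ)/def2-SVP to M06-2X/def2-TZVP//B3LYP-D3(BJ)/def2-SVP raises the barrier, counted from the reactant at its lowest located minimum, by 1.8 kcal/mol. Next, in electronic energy in the gas phase, the change from B3LYP-D3(BJ)/def2-SVP to PBE0-D3(BJ)/def2-SVP//B3LYP-D3(BJ)/def2-SVP lowers the barrier, counted from the reactant at its lowest located minimum, by 1.6 kcal/mol. Then, in electronic energy in the gas phase, the change from B3LYP-D3(BJ)/def2-SVP to ωB97X-D/6-311+G(d,p)//B3LYP-D3(BJ)/def2-SVP raises the barrier, counted from the reactant at its lowest located minimum, by 1.9 kcal/mol.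

Last come the surroundings of the molecule, put in as a continuum. Going from the gas phase to a conductor-like polarizable continuum model of acetonitrile at B3LYP-D3(BJ)/def2-SVP, in electronic energy, lowers the barrier, counted from the reactant at its lowest located minimum, by 1.3 kcal/mol. Beside that, going from the gas phase to the SMD (solvation model based on density) continuum model of acetonitrile at B3LYP-D3(BJ)/def2-SVP, in electronic energy, lowers the barrier, counted from the reactant at its lowest located minimum, by 1.8 kcal/mol. A change of solvent brings the final pair. Going from the gas phase to a conductor-like polarizable continuum model of toluene at B3LYP-D3(BJ)/def2-SVP, in electronic energy, moves the barrier, counted from the reactant at its lowest located minimum, by 0.7 kcal/mol, which counts as about the same. Alongside it, going from the gas phase to the SMD (solvation model based on density) continuum model of toluene at B3LYP-D3(BJ)/def2-SVP, in electronic energy, moves the barrier, counted from the reactant at its lowest located minimum, by 0.9 kcal/mol, which counts as about the same.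

Where does all this lead? The path ends at the ring `CC(C)(C)C1=C(O)[CH+]C[C@H]1C(F)(F)F`. The path shows a reaction energy of -20.8 kcal/mol in electronic energy between the minima at the two ends of the path at B3LYP-D3(BJ)/def2-SVP in the gas phase. The step has a reaction energy of -21.2 kcal/mol in electronic energy between the minima at the two ends of the path at ωB97M-V/def2-TZVP//B3LYP-D3(BJ)/def2-SVP in the gas phase.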